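Look at `C[O:7][C:9](=[O:4])/[C:6](C)=N\N` the way the forecaster did. The forecaster pictured the methoxy group shifting from one carbon to its neighbour while carbon monoxide is expelled, all in a single three-centre event. What should that cost? The forecaster reasoned that the imine carbon would take on electron-deficient character as the oxygen arrives with its lone pair. It thought that the hydrazone nitrogens could push electron density toward that carbon, and that the methyl group would add some support. The forecaster argued that cutting two single bonds at a carbonyl carbon at once should be costly, and that the new carbon-oxygen bond and the stable diatomic product would repay only part of it. The barrier was expected to be eased by the hydrazone but to stay among the hardest an ester can face. Where should the saddle point lie? The forecaster reasoned that the carbon monoxide fragment would have to be almost detached before the energy turns down, so a late transition state was expected. The carbon-carbon bond was expected to be the more stretched of the two breaking bonds, and the forecaster thought that oxygen would hold on to the carbonyl carbon longer while migrating.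

Now read the drawing yourself. The whole step is `C[O:7][C:9](=[O:4])/[C:6](C)=N\N>>[O+:4]#[C-:9].C[O:7]/[C:6](C)=N\N`. In the reactant C9 carries O4, O7 and C6. In the products, `[C-:9]#[O+:4]` and `C[O:7]/[C:6](C)=N\N`, C9 keeps only O4. So C9-C6 breaks, C9-O7 breaks, and C6-O7 forms. C9, C6 and O7 make a ring of three atoms at the saddle point.

What does that triangle look like? The calculation gives 1.80 Å for C6-O7 and 1.64 Å for C9-C6 and 1.86 Å for C9-O7 at the transition state. A word on terms before you go further: by bond order is meant the Wiberg bond order in the IAO basis, by charge the IAO charge, at B3LYP-D3(BJ)/def2-SVP on the data set's geometries. How far has each bond come? On the two breaking bonds, C9-C6 has made 25% of its change in bond order at the transition state, and C9-O7 has made 57% of its change in bond order. For the new bond, C6-O7 has made 40% of its change in bond order. Set the two breaking bonds side by side and you find that the bond order of C9-C6 at the transition state, 0.72, is larger than that of C9-O7, 0.48. The forecast that the carbon-carbon bond would be the more stretched, with oxygen holding on longer, does not hold. Over the whole triangle, the three forming and breaking bonds have made 41% of their change in bond order on average at the transition state. The carbonyl bond itself shows a bond order of 2.06 for C9-O4.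

Next you need energies, and a convention for them: what follows is electronic energy at B3LYP-D3/TZVP in the gas phase wherever nothing else is named, with each barrier counted from the reactant as the data set optimised it on its own. The saddle point and the energies, at B3LYP-D3/TZVP, come from the RGD1 data set, which assigned the saddle point to this reaction with a trained classifier and reports no path followed from it at a DFT level; ours, on the data set's geometries, are the bond orders and charges, at B3LYP-D3(BJ)/def2-SVP. How high is the climb? The calculation gives a barrier of 81.1 kcal/mol in electronic energy at B3LYP-D3/TZVP in the gas phase (above the reactant as the data set optimised it on its own). Between the two sides it gives a reaction energy of 26.0 kcal/mol in electronic energy at B3LYP-D3/TZVP in the gas phase (between the molecules of the two sides, each as the data set optimised it on its own). For the way back, carbon monoxide inserting again, it gives a 55.1 kcal/mol reverse barrier in electronic energy at B3LYP-D3/TZVP in the gas phase (above the separate products, each as the data set optimised it on its own).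

Now go through the items one at a time. On the barrier: the blind forecast of 68.0 kcal/mol for the barrier in electronic energy at B3LYP-D3/TZVP in the gas phase (above the reactant as the data set optimised it on its own) was 13.1 kcal/mol too low. On the position of the saddle point: the blind forecast that the transition state would be late does not hold: this is a central transition state. On the carbon-carbon distance: the blind forecast of 2.05 Å for C9-C6 at the transition state was 0.41 Å too long. On the distance from the carbonyl carbon to the methoxy oxygen: the forecast of 1.85 Å for C9-O7 was 0.01 Å too short, which counts as a hit.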